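The bonds to be made in `Fc1ccc([C:8]#[N+:4][S-:3])cc1.C[C:6]#[C:1]Br>>C[c:6]1[c:8](-c2ccc(F)cc2)[n:4][s:3][c:1]1Br` are C8-C6 and S3-C1, and no bond is broken outright. The step drawn here, read from left to right, is a 1,3-dipolar cycloaddition of a nitrile sulfide to an alkyne.

The nitrile sulfide `Fc1ccc([C:8]#[N+:4][S-:3])cc1` is built on a chain of three atoms: C8, N4 and S3. C8 carries a para-fluorophenyl group and is joined to N4 by a triple bond. N4 bears the formal positive charge and is bonded to S3, which bears the formal negative charge and has no other substituent. The alkyne `C[C:6]#[C:1]Br` is propyne with a bromine on its terminal carbon: C6 carries the methyl group, C1 carries the bromine, and a triple bond joins the two.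

The two new bonds link the ends of the chain to the two alkyne carbons in one particular sense. C8, the carbon with the aryl group, bonds to C6, the carbon with the methyl group, and S3 bonds to C1, the carbon with the bromine. The opposite pairing, C8 with C1 and S3 with C6, is absent from the step as drawn. C8-N4 and C6-C1 both remain as bonds, each drawn triple on the left and as a ring bond on the right. The formal charges on N4 and S3 are gone from the right-hand side. The product `C[c:6]1[c:8](-c2ccc(F)cc2)[n:4][s:3][c:1]1Br` has a new five-membered ring of three carbons, one nitrogen and one sulfur. In that ring S3 now bears C1 beside N4, while C8 keeps its aryl group, C6 its methyl group and C1 its bromine.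

On geometries from B3LYP-D3(BJ)/def2-SVP throughout: electronic energies in the gas phase, with barriers from the separated molecules. 11.0 kcal/mol at B3LYP-D3(BJ)/def2-SVP, 13.0 kcal/mol at B3LYP-D3(BJ)/def2-TZVP: this step's barrier moves by +2.0 kcal/mol between the two. The 298 steps of its class computed alike show +2.4 kcal/mol in the median for that change, eight of ten between +1.8 kcal/mol and +3.4 kcal/mol: this step lies inside that span. For a next step of this class computed alike: add the class's median to the barrier at B3LYP-D3(BJ)/def2-SVP and allow for 1.0 kcal/mol: so near the sum came to the barrier at B3LYP-D3(BJ)/def2-TZVP in eight of ten or more of these steps. For this step too the sum came within the allowance: 13.4 kcal/mol, 0.4 kcal/mol from its barrier at B3LYP-D3(BJ)/def2-TZVP.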